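Read from left to right, `COC/[N:4]=[CH:3]/[N-:9][N+:1]#[C:2]C>>COC[n:4]1[c:2](C)[n:1][n:9][cH:3]1` calls for one new bond, C2-N4, and breaks none. As drawn, from left to right, this step is a ring closure of an N-imidoyl nitrile imine to a 4H-1,2,4-triazole. On the left, C2 carries a methyl group and is triply bonded to N1, which bears the formal positive charge. N1 is joined to N9, which bears the formal negative charge. N9 is joined to C3, which carries a hydrogen and is doubly bonded to N4, and N4 carries a methoxymethyl group. The open chain thus runs C2, N1, N9, C3, N4, and the new bond joins its two ends. On the right stands a ring of five members, with the methyl group on C2 and the methoxymethyl group on N4, and both formal charges are gone. In the drawn product C3-N4 drops to a single bond. N9-C3 rises to a double bond. C2-N1, a triple bond on the left, is a double bond in the ring.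

Three questions are open. How close do C2 and N4 stand at the saddle point? How far have the other bonds of the chain moved by then? Does the charge on either end of the new bond change on the way there?

The calculation locates a saddle point with a single imaginary frequency of 216i cm-1. The optimised structure has C2-N4 at 2.44 Å at the transition state, and the closed ring has C2-N4 at 1.38 Å at the product end of the path. By bond order is meant the Wiberg bond order in the IAO basis, by charge the IAO charge, at B3LYP-D3(BJ)/def2-SVP. C2-N4 stands at 12% of its change in bond order at the transition state, with a C2-N4 bond order of 0.20. The neighbouring bonds of the chain stand at an N9-C3 bond order of 1.23, a C2-N1 bond order of 2.27 and a C3-N4 bond order of 1.69. This is an early transition state. The path has a single stage. For the two ends of the new bond, the charges are 0.08 e on C2 at the reactant end of the path and 0.15 e on C2 at the transition state. At the other end they are -0.39 e on N4 at the reactant end of the path and -0.38 e on N4 at the transition state.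

How high is this saddle point? Unless something else is named, an energy here is an electronic energy at ωB97M-V/def2-TZVP on geometries from B3LYP-D3(BJ)/def2-SVP in the gas phase, and a barrier is counted from the reactant at its lowest located minimum. In the calculation, with the saddle point and the minima on both sides kept as optimised at B3LYP-D3(BJ)/def2-SVP, the barrier in electronic energy above the reactant at its lowest located minimum in the gas phase comes to 6.4 kcal/mol at B3LYP-D3(BJ)/def2-SVP, 6.5 kcal/mol at B3LYP/6-31G(d), 6.4 kcal/mol at PBE0-D3(BJ)/def2-SVP, 6.4 kcal/mol at ωB97X-D/def2-TZVP and 5.2 kcal/mol at ωB97M-V/def2-TZVP. Does a continuum medium change the height? As computed, going from the gas phase to the SMD (solvation model based on density) continuum model of acetonitrile at B3LYP-D3(BJ)/def2-SVP, in electronic energy, raises the barrier, counted from the reactant at its lowest located minimum, by 1.4 kcal/mol. For the second medium, the computed result is that going from the gas phase to the SMD (solvation model based on density) continuum model of toluene at B3LYP-D3(BJ)/def2-SVP, in electronic energy, raises the barrier, counted from the reactant at its lowest located minimum, by 1.2 kcal/mol. Where does the step end? The calculation gives a reaction energy of -61.4 kcal/mol in electronic energy between the separate, relaxed molecules of the two sides at ωB97M-V/def2-TZVP//B3LYP-D3(BJ)/def2-SVP in the gas phase.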